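Two bonds have to be made in `[CH:6]#[N+:1][NH-:2].COC[C:9](c1ccco1)=[O:3]>>COC[C@@:9]1(c2ccco2)[NH:2][N:1]=[CH:6][O:3]1`: C6-O3 and N2-C9. Nothing drawn there is lost outright; O3-C9 drops to a single bond, and C6-N1, triple on the left, is double on the right. As drawn, from left to right, this step is a 1,3-dipolar cycloaddition of a nitrile imine to a carbonyl group.

Reading the drawing: C9 carries the furan ring and the methoxymethyl group, and O3 is its carbonyl oxygen. C6 is the terminal carbon with its one hydrogen, N1 the central nitrogen with the plus charge, and N2 the end nitrogen with the minus charge and its hydrogen. So N2 has to reach C9, C6 has to reach O3, and the product holds a five-membered ring of C9, N2, N1, C6 and O3.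

At the saddle point the reacting atoms form a ring of five atoms. That saddle point and the minima on both sides were optimised at B3LYP-D3(BJ)/def2-SVP in gas phase; every other level here is a single point on those structures. Questions for later me: how high is the barrier at the geometry's own level, what is the reaction energy there, and how far do the numbers differ from level to level on these structures?

Convention for these notes: unless the sentence names something else, read every energy as electronic energy at B3LYP-D3(BJ)/def2-SVP in the gas phase and every barrier as measured from the separated molecules. The geometry's own level gives a barrier of 4.6 kcal/mol above the separated molecules, in electronic energy at B3LYP-D3(BJ)/def2-SVP in the gas phase. For the two sides, the calculation has a -46.9 kcal/mol reaction energy between the separate, relaxed molecules of the two sides, in electronic energy at B3LYP-D3(BJ)/def2-SVP in the gas phase.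

Next in line, with the basis set of the geometry's level, comes a barrier of 10.1 kcal/mol above the separated molecules, in electronic energy at B3LYP/def2-SVP//B3LYP-D3(BJ)/def2-SVP in the gas phase. Between the two sides it has a -42.3 kcal/mol reaction energy between the separate, relaxed molecules of the two sides, in electronic energy at B3LYP/def2-SVP//B3LYP-D3(BJ)/def2-SVP in the gas phase. From B3LYP-D3(BJ)/def2-SVP to B3LYP/def2-SVP//B3LYP-D3(BJ)/def2-SVP the barrier, counted from the separated molecules, rises by 5.5 kcal/mol; both barriers are in electronic energy in the gas phase.

With a change of basis set alone, the saddle point stands at a barrier of 9.6 kcal/mol above the separated molecules, in electronic energy at B3LYP/6-31G(d)//B3LYP-D3(BJ)/def2-SVP in the gas phase. The two sides are separated by a -43.4 kcal/mol reaction energy between the separate, relaxed molecules of the two sides, in electronic energy at B3LYP/6-31G(d)//B3LYP-D3(BJ)/def2-SVP in the gas phase. From B3LYP-D3(BJ)/def2-SVP to B3LYP/6-31G(d)//B3LYP-D3(BJ)/def2-SVP the barrier, counted from the separated molecules, rises by 5.0 kcal/mol; both barriers are in electronic energy in the gas phase.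

Three further single points remain, and the first of them yields a barrier of 6.6 kcal/mol above the separated molecules, in electronic energy at M06-2X/6-311+G(d,p)//B3LYP-D3(BJ)/def2-SVP in the gas phase. For the two sides I note a -54.3 kcal/mol reaction energy between the separate, relaxed molecules of the two sides, in electronic energy at M06-2X/6-311+G(d,p)//B3LYP-D3(BJ)/def2-SVP in the gas phase. From B3LYP-D3(BJ)/def2-SVP to M06-2X/6-311+G(d,p)//B3LYP-D3(BJ)/def2-SVP the barrier, counted from the separated molecules, rises by 2.0 kcal/mol; both barriers are in electronic energy in the gas phase.

The saddle point then comes out with a barrier of 10.0 kcal/mol above the separated molecules, in electronic energy at ωB97X-D/def2-TZVP//B3LYP-D3(BJ)/def2-SVP in the gas phase. The two sides come out with a -49.9 kcal/mol reaction energy between the separate, relaxed molecules of the two sides, in electronic energy at ωB97X-D/def2-TZVP//B3LYP-D3(BJ)/def2-SVP in the gas phase. From B3LYP-D3(BJ)/def2-SVP to ωB97X-D/def2-TZVP//B3LYP-D3(BJ)/def2-SVP the barrier, counted from the separated molecules, rises by 5.4 kcal/mol; both barriers are in electronic energy in the gas phase.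

The closing single point has a barrier of 6.3 kcal/mol above the separated molecules, in electronic energy at ωB97M-V/def2-TZVP//B3LYP-D3(BJ)/def2-SVP in the gas phase. Its two sides have a -54.8 kcal/mol reaction energy between the separate, relaxed molecules of the two sides, in electronic energy at ωB97M-V/def2-TZVP//B3LYP-D3(BJ)/def2-SVP in the gas phase. From B3LYP-D3(BJ)/def2-SVP to ωB97M-V/def2-TZVP//B3LYP-D3(BJ)/def2-SVP the barrier, counted from the separated molecules, rises by 1.7 kcal/mol; both barriers are in electronic energy in the gas phase.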